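What has to happen to the atoms in `CO/[C:4](=[N:8]\C)[N-:7][N+:9]#[C:5]c1ccc(C(F)(F)F)cc1>>CO[c:4]1[n:8](C)[c:5](-c2ccc(C(F)(F)F)cc2)[n:9][n:7]1`, and how far does the barrier of this step move between two kinds of calculation?

One bond has to be made, C5-N8, and no bond has to be broken outright. The step drawn here, read from left to right, is a ring closure of an N-imidoyl nitrile imine to a 4H-1,2,4-triazole. Read the reactant as an open chain that runs N8, C4, N7, N9, C5, with N8 and C5 as its two ends. At one end, N8 carries a methyl group and is double-bonded to C4. C4 carries a methoxy group and is joined by a single bond to N7. N7 bears the formal negative charge and is joined by a single bond to N9. N9 bears the formal positive charge and is triple-bonded to C5. At the other end, C5 carries a phenyl ring, and that ring has a trifluoromethyl group para to the point where C5 is attached. The step joins the two ends of this chain. When C5-N8 closes, a five-membered ring of three nitrogens and two carbons stands, and N8 now bears its methyl group and a bond to each ring carbon. In the product written with localised bonds, C4-N8 drops to a single bond, N7-C4 rises to a double bond, and C5-N9 is double instead of triple. The formal charges on N7 and N9 are gone, and the product is neutral at every atom.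

Geometries from B3LYP-D3(BJ)/def2-SVP; on them electronic energies in the gas phase, barriers from the reactant at its lowest located minimum. Between B3LYP/def2-SVP and B3LYP-D3(BJ)/def2-SVP this step's barrier moves by -1.6 kcal/mol: from 7.0 kcal/mol to 5.4 kcal/mol. The median move among 65 steps of its class computed alike is -1.5 kcal/mol; eight of ten moves range from -1.7 kcal/mol to -1.1 kcal/mol: this step lies inside that span. Take the barrier at B3LYP/def2-SVP of a next step computed alike and add the median of its class; the barrier at B3LYP-D3(BJ)/def2-SVP should lie within 0.4 kcal/mol of that: the sum lay that near in eight of ten or more of the steps counted. The bare distance between this step's two barriers is 1.6 kcal/mol; once the median is added the distance is 0.1 kcal/mol (the sum: 5.5 kcal/mol): within the allowance. The 65 steps counted include this step.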